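Here is the reaction as drawn, and you begin by reading the groups off it: `C[Si](C)(C)[C:3]1=[CH:9][C@H:7]2[CH:8]=[CH:1][C@@H:10]1[CH2:6][CH2:5]2>>C[Si](C)(C)[c:3]1[cH:9][cH:7][cH:8][cH:1][cH:10]1.[CH2:6]=[CH2:5]`. A trimethylsilyl group sits on C3, and it is the one substituent on the carbon skeleton. On one side of C3 stands C10, which bears one hydrogen; on the other stands C9, which also bears one hydrogen. As drawn, from left to right, this step is a retro-Diels-Alder loss of an alkene from a bicyclooctadiene to an arene.

What does the reactant look like? C7 and C10 are the two bridgeheads, and three bridges of two carbons each join them. One bridge is C9 and C3, linked by a double bond and carrying the silyl group at C3. The second is C8 and C1, also linked by a double bond, with one hydrogen on each carbon. The third is C5 and C6, two methylene carbons linked by a single bond, with C5 bonded to C7 and C6 bonded to C10. Any two bridges with the two bridgeheads make a ring of six atoms as drawn.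

Which bonds must break? Two of them: C7-C5 and C10-C6. Each ties a methylene carbon of the saturated bridge to a bridgehead. With both gone, C6-C5 rises to a double bond, and this pair of carbons leaves as ethene, `C=C`.

And the other six carbons? C3, C9, C7, C8, C1 and C10 make up the new arene ring of `C[Si](C)(C)[c:3]1[cH:9][cH:7][cH:8][cH:1][cH:10]1`. C7-C9, C7-C8, C3-C10 and C10-C1, drawn as single bonds in the reactant, gain double-bond character, while C9-C3 and C1-C8, drawn as double bonds, give up double-bond character. The silyl group stays on C3, and C7 and C10 each keep their hydrogen.

B3LYP-D3(BJ)/def2-SVP for energies, geometries and harmonic frequencies alike, an ideal gas at 298.15 K and 1 atm; in this class one molecule passes through the saddle point, and barriers count from the reactant at its lowest located minimum. Added here are the changes in zero-point energy and thermal enthalpy and the entropy term, which is minus the temperature times the change in entropy. 29.7 kcal/mol in electronic energy, 26.8 kcal/mol in free energy: a correction of -2.9 kcal/mol. By itself the entropy term is -0.5 kcal/mol: on one molecule's way to the saddle point, translation and nearly all rotation stay as they were. 113 reactions of the class are counted: their median correction is -3.0 kcal/mol, and four of five run from -3.4 kcal/mol to -2.7 kcal/mol; here it lies inside that range. Among these reactions a correction of -3.0 kcal/mol brought the electronic barrier to the one in free energy, within a margin of 0.4 kcal/mol, in at least four cases in five. Here: 29.7 kcal/mol less 3.0 kcal/mol leaves 26.7 kcal/mol, against 26.8 kcal/mol computed: 0.1 kcal/mol apart, inside the margin.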